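The bonds to be broken carry their atom labels in the reaction as drawn: `C[C@@H:6]1[C:7](=[O:9])[CH2:2][CH:3]=[C:1]1c1ccccc1>>C/[CH:6]=[C:1](/c1ccccc1)[CH:3]=[CH2:2].[C-:7]#[O+:9]`. As drawn, from left to right, this step is a cheletropic loss of carbon monoxide from a cyclic ketone to a diene. C6-C7 and C2-C7 are the two bonds that break, and the drawing shows no bond that forms. The reactant has a five-membered ring of C1, C3, C2, C7 and C6, with O9 doubly bonded to the ketone carbon C7. The ring neighbours of C7 are C2, a methylene carbon, and C6, a stereocentre that bears a methyl group and one hydrogen. C1 bears a phenyl group and is doubly bonded to C3, which carries one hydrogen. Both breaking bonds end at C7, and C7 leaves with O9 as carbon monoxide, drawn with a negative formal charge on C7 and a positive one on O9. C7-O9 is drawn double in the ketone and triple in carbon monoxide. The four carbons C6, C1, C3 and C2 make up the diene: C6-C1 rises to a double bond, C3-C2 rises to a double bond, and C1-C3 drops to a single bond. C2 is the methylene end of the diene, and the drawing places the methyl group on C6 opposite the phenyl group across C6-C1. The level is B3LYP-D3(BJ)/def2-SVP throughout, and the kind of energy is electronic; a solvent model enters by single points alone, on the geometries optimised in the gas phase; barriers are heights above the reactant at its lowest located minimum. This step has a barrier of 59.9 kcal/mol in a conductor-like polarizable continuum model of acetonitrile and one of 61.1 kcal/mol in the SMD (solvation model based on density) continuum model of acetonitrile, a shift of +1.2 kcal/mol with the change of model. Among the steps counted for the class, 453 in all, the median of the shifts is +1.3 kcal/mol, and +1.0 kcal/mol to +2.1 kcal/mol is the span of eight in ten; this step is one of the counted; it lies within that span. Where a further step of this class comes in, the estimate of the barrier in the SMD model of acetonitrile is the value in the conductor-like model of acetonitrile plus 1.3 kcal/mol, in most cases within 0.8 kcal/mol, the farthest that the span runs from its median; the margin speaks of the shift alone and leaves open whether either model is right; more than half of the median shift is margin here (0.8 kcal/mol of 1.3 kcal/mol): the direction carries to a further step, the size much less so. For the step at hand, 59.9 kcal/mol plus 1.3 kcal/mol gives 61.2 kcal/mol; the barrier computed in the SMD model of acetonitrile is 61.1 kcal/mol, and that leaves 0.1 kcal/mol, inside the margin; had nothing been added, 1.2 kcal/mol would lie between the two.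

How often such an estimate holds was counted on some computed cases of the class; for further cases it may hold less often.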